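`C[C:4](C)(c1cccc(C#N)c1)[C:6](=[O:8])[N-:9][Cl:5]`

Read the anion from the drawing outward. C4 is a quaternary carbon: it carries two methyl groups, a benzene ring with a cyano group meta to the point of attachment, and the carbonyl carbon C6. C6 is double-bonded to O8 and single-bonded to N9, and N9 holds the formal negative charge as well as the chlorine Cl5. C4 bears no hydrogen, and neither does N9.

The reaction as drawn is `C[C:4](C)(c1cccc(C#N)c1)[C:6](=[O:8])[N-:9][Cl:5]>>C[C:4](C)(c1cccc(C#N)c1)[N:9]=[C:6]=[O:8].[Cl-:5]`. As drawn, from left to right, this step is a Hofmann rearrangement of an N-haloamide anion to an isocyanate and a halide ion.

Setting the two sides against each other, C4-N9 forms, C4-C6 breaks and N9-Cl5 breaks, with Cl5 leaving as a free chloride ion. C6-N9 rises to a double bond. C4 keeps its two methyl groups and its ring on both sides of the arrow; its partner changes from C6 on the left to N9 on the right. O8 stays on C6, and C6 in the drawn isocyanate has two double bonds, one to N9 and one to O8.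

Two conventions govern what comes next. Here the level is B3LYP-D3(BJ)/ma-def2-SVP (with p functions on hydrogen) in a conductor-like polarizable continuum model of water, energies are told in electronic energy and a barrier is measured from the minimum at the reactant end of the path, save where something else is named; the geometries were optimised in that medium too. The bond orders are of Wiberg's kind, in the IAO basis.

Take the atoms of the bonds that form or break: C4, C6, N9 and Cl5. 1% into the stretch of the path in which the bonds change, the electronic energy at B3LYP-D3(BJ)/ma-def2-SVP (with p functions on hydrogen) in a conductor-like polarizable continuum model of water stands at 4.6 kcal/mol above the minimum at the reactant end of the path; C4-N9 is 2.40 Å long (bond order 0.03), C4-C6 is 1.62 Å long (0.83), N9-Cl5 is 1.97 Å long (0.84).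

Where does the transition state lie? The transition state is reached at 29% of the stretch of the path in which the bonds change. How long are C4-N9, C4-C6 and N9-Cl5 at that point? 29% into the stretch of the path in which the bonds change, the electronic energy at B3LYP-D3(BJ)/ma-def2-SVP (with p functions on hydrogen) in a conductor-like polarizable continuum model of water stands at 14.3 kcal/mol above the minimum at the reactant end of the path; C4-N9 is 2.25 Å long (bond order 0.20), C4-C6 is 1.84 Å long (0.49), N9-Cl5 is 2.37 Å long (0.36). How high does the path climb to reach it? The calculation finds a barrier of 14.3 kcal/mol above the minimum at the reactant end of the path, in electronic energy at B3LYP-D3(BJ)/ma-def2-SVP (with p functions on hydrogen) in a conductor-like polarizable continuum model of water. Beside it stands a barrier of 23.1 kcal/mol above the minimum at the reactant end of the path, in electronic energy at ωB97M-V/def2-TZVP//B3LYP-D3(BJ)/ma-def2-SVP (with p functions on hydrogen) in a conductor-like polarizable continuum model of water.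

Which of the bonds has come furthest at the saddle point? At the transition state, C4-C6 is less advanced than N9-Cl5, and at the transition state, C4-N9 is less advanced than C4-C6. And how does the saddle point stand in bond order overall? The three forming and breaking bonds have made 42% of their change in bond order at the transition state, on average: by that measure (under 40% early, over 60% late) it is central; where it lies on the way, in per cent of the stretch, is another measure.

Do the bonds change together or one after the other? Along the path C4-N9 lags behind N9-Cl5, and along the path C4-C6 changes before C4-N9. Along the path the bonds change in one stage. By what point of the stretch has each bond reached the midpoint of its change? N9-Cl5 has made half of its change by 25% of the stretch of the path in which the bonds change, C4-C6 has made half of its change by 32% of that stretch, and C4-N9 has made half of its change by 59% of that stretch.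

Look once more at C4-N9, C4-C6 and N9-Cl5. 100% into the stretch of the path in which the bonds change, the electronic energy at B3LYP-D3(BJ)/ma-def2-SVP (with p functions on hydrogen) in a conductor-like polarizable continuum model of water stands at 31.4 kcal/mol below the minimum at the reactant end of the path; C4-N9 is 1.53 Å long (bond order 0.85), C4-C6 is 2.24 Å long (0.04), N9-Cl5 is 3.16 Å long (0.01). From the point at 100% of that stretch the energy has 17.4 kcal/mol yet to fall to the minimum at the product end of the path. The step has a reaction energy of -48.8 kcal/mol between the minima at the two ends of the path, in electronic energy at B3LYP-D3(BJ)/ma-def2-SVP (with p functions on hydrogen) in a conductor-like polarizable continuum model of water. With the geometries unchanged, a better level, ωB97M-V/def2-TZVP, gives this step a reaction energy of -41.2 kcal/mol.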